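Across `CO[C:5](=[CH2:3])[C:2](=[OH+])/[CH:9]=[CH:8]/C>>CO[C+:5]1[CH2:3][C@@H:8](C)[CH:9]=[C:2]1O`, the bond to be made is C3-C8, and the bonds that change their order are C2-C9, C3-C5, C9-C8 and the bond from C2 to its oxygen. The step drawn here, read from left to right, is a Nazarov cyclisation. The reactant is an open-chain cation. Its formal positive charge stands on the oxygen of the carbonyl group at C2, and that oxygen carries a hydrogen. One carbon neighbour of C2 is C5, which bears a methoxy group and is double-bonded to the methylene carbon C3. The other carbon neighbour of C2 is C9, which bears one hydrogen and is double-bonded to C8, and this double bond is drawn trans. C8 carries one hydrogen and a methyl group, while C3 carries two hydrogens and no substituent. The five carbons C3, C5, C2, C9 and C8 thus form a chain with C2 at its centre, and the methoxy group and the methyl group stand on different arms of it. C3-C8 forms and joins the two ends of this chain. C3-C5 drops to a single bond, C9-C8 drops to a single bond, the bond from C2 to its oxygen drops to a single bond, and C2-C9 rises to a double bond. No carbon-carbon bond is lost outright. New in the product is a five-membered all-carbon ring made up of C2, C5, C3, C8 and C9. In that ring C5 bears the formal positive charge along with its methoxy group, C2 bears a hydroxy group, C3 is a methylene carbon, and C8 is a stereocentre carrying the methyl group and one hydrogen. On geometries from B3LYP-D3(BJ)/def2-SVP throughout: electronic energies in the gas phase, with barriers from the reactant at its lowest located minimum. This step's barrier reads 23.3 kcal/mol at B3LYP-D3(BJ)/def2-SVP and 22.6 kcal/mol at ωB97M-V/def2-TZVP, a move by -0.7 kcal/mol. Among the 130 steps of its class computed alike the median move is -1.2 kcal/mol; between -3.5 kcal/mol and +0.6 kcal/mol lie eight of ten: this step lies inside that span. Add the class's median to a barrier at B3LYP-D3(BJ)/def2-SVP: in eight of ten or more of these steps the sum lay within 2.3 kcal/mol of the barrier at ωB97M-V/def2-TZVP; on a next step of the class allow for as much. On this step itself 23.3 kcal/mol with the median added gives 22.1 kcal/mol, 0.5 kcal/mol from the 22.6 kcal/mol at ωB97M-V/def2-TZVP: within that allowance; without the median added the miss is 0.7 kcal/mol; this step is itself among the 130 steps counted.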